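Read from the structures of `C[C:10]([CH3:8])=[CH:2][CH-:3][N+:1]#[C:6]c1ccco1>>C[C:10](=[CH2:8])/[CH:2]=[CH:3]\[N:1]=[CH:6]\c1ccco1`, the reactant carries two methyl groups on C10, one of them being C8 with its hydrogen H8, and a furan ring joined to C6 through the ring carbon next to oxygen. The step drawn here, read from left to right, is a [1,6] shift of hydrogen from a methyl group, cis to the dipole on the far carbon of the vinyl group, to the nitrile carbon of a C-vinyl nitrile ylide, giving a 2-azatriene. In the reactant C10 is double-bonded to C2, and C2 is joined to C3, which bears one hydrogen and the formal negative charge. C3 is joined to N1, which bears the formal positive charge and a triple bond to C6. H8 passes from C8 to C6: H8-C8 breaks and H8-C6 forms. C8-C10 rises to a double bond, C10-C2 drops to a single bond and C2-C3 rises to a double bond. The carbon-nitrogen triple bond is drawn as a double bond in the product, where the formal charges on C3 and N1 are gone. C8 is now a terminal methylene carbon, and C6 now bears the former H8 and the furan ring. Both barriers are electronic energies in the gas phase, counted from the reactant at its lowest located minimum, on geometries from B3LYP-D3(BJ)/def2-SVP. This step's barrier reads 13.4 kcal/mol at B3LYP-D3(BJ)/def2-SVP and 15.0 kcal/mol at B3LYP-D3(BJ)/def2-TZVP, a move by +1.6 kcal/mol. The median move among 166 steps of its class computed alike is +1.4 kcal/mol; the middle eight tenths reach from +1.1 kcal/mol to +1.7 kcal/mol: this step lies inside that span. A next step of this class computed alike: its barrier at B3LYP-D3(BJ)/def2-SVP plus the class's median, give or take 0.3 kcal/mol, is what to expect at B3LYP-D3(BJ)/def2-TZVP: it held in eight of ten or more of these steps. Left as it stands, this step's 13.4 kcal/mol at B3LYP-D3(BJ)/def2-SVP lies 1.6 kcal/mol from its barrier at B3LYP-D3(BJ)/def2-TZVP; the sum with the median, 14.8 kcal/mol, is 0.2 kcal/mol off, within the allowance. This step is one of the 166 steps counted.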